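`C/[N:5]=[N+:1](\C)[N-:8]C1CCC1.Cl[C:4]#[CH:7]`

Note to self on this pair. One change only: the group on N8 is cyclobutyl in `C/[N:5]=[N+:1](\C)[N-:8]C1CCC1` and 3,5-difluorophenyl in `C/[N:5]=[N+:1](\C)[N-:8]c1cc(F)cc(F)c1`. In the first, N8 is bonded to a carbon of a four-membered ring; in the second, to a carbon of a six-membered ring with fluorine on two of its carbons. Everything else stays put: methyl groups on N1 and N5, and the partner `[CH:7]#[C:4]Cl`, with chlorine on C4 and hydrogen on C7.

The cyclobutyl case as drawn: `C/[N:5]=[N+:1](\C)[N-:8]C1CCC1.Cl[C:4]#[CH:7]>>C[N:5]1[N:1](C)[N:8](C2CCC2)[C:4](Cl)=[CH:7]1`. N5-C7 and N8-C4 are the two new bonds, N5-N1 drops to a single bond, C4-C7 drops from a triple to a double bond, and N5, N1, N8, C4 and C7 end up in a ring of five atoms. As drawn, N1 carries the formal plus charge and N8 the formal minus. The varied group sits directly on N8, an atom that gains a bond.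

Open questions. What does the swap do to the barrier? How far has N8-C4 come at each transition state? And N5-C7, at the other end of the chain? How evenly do the two new bonds change?

Convention for all the energies here: barriers are counted from the separated molecules; unless something else is named they are given in electronic energy, in the gas phase, at ωB97M-V/def2-TZVP//B3LYP-D3(BJ)/def2-SVP. Between the two members, the barrier in electronic energy above the separated molecules at ωB97M-V/def2-TZVP//B3LYP-D3(BJ)/def2-SVP in the gas phase of the cyclobutyl member lies 1.1 kcal/mol above that of the 3,5-difluorophenyl member.

Now the transition states. One more convention: the bond orders are of Wiberg's kind, in the IAO basis, at B3LYP-D3(BJ)/def2-SVP. Take N8-C4 to begin with, the bond on the atom holding the varied group, then N5-C7. How far has each come, member against member? The two members are about the same in the mean share of their change in bond order that the two forming bonds have made, the share of its change in bond order that N5-C7 has made and the share of its change in bond order that N8-C4 has made, all at the transition state. Looking inside the cyclobutyl member alone, at the transition state of the cyclobutyl member, N5-C7 and N8-C4 are about equally far along.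

How evenly do the two bonds change in each member? The synchronicity at the transition state of the 3,5-difluorophenyl member, 0.83, is smaller than that at the transition state of the cyclobutyl member, 0.95. Where do the saddle points sit on the path? The transition state is early in both members.

And where does the step end, once the ring is closed? The reaction energy in electronic energy between the separate, relaxed molecules of the two sides at ωB97M-V/def2-TZVP//B3LYP-D3(BJ)/def2-SVP in the gas phase for the 3,5-difluorophenyl member, -60.8 kcal/mol, and that for the cyclobutyl member, -60.3 kcal/mol, are about the same.

Last, back to the two barriers, taken at the level that produced the geometries: the barrier in electronic energy above the separated molecules at B3LYP-D3(BJ)/def2-SVP in the gas phase for the 3,5-difluorophenyl member, 11.6 kcal/mol, and that for the cyclobutyl member, 12.2 kcal/mol, are about the same.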